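`[H]/[N:6]=[CH:4]/[C:7]1(C)O[CH:9]1C.[H][H]`

At the saddle point the reacting atoms form a ring of six: Ha, Hb, N6, C4, C7 and C9. The ring is read off the two partners. The imine `[H]/[N:6]=[CH:4]/[C:7]1(C)O[CH:9]1C` carries its carbon-nitrogen double bond, N6-C4, on C7, and C7 is one corner of a three-membered ring made of C7, C9 and an oxygen atom. The second partner is dihydrogen, `[H][H]`. The product `C[CH2:9]O/[C:7](C)=[CH:4]/[NH2:6]` is an open chain.

Going round the ring gives the list of changes. Hb-Ha breaks. N6-Hb forms, and N6 becomes an amino nitrogen. C9-Ha forms, which turns C9 into the methylene carbon of an ethoxy group. C9-C7 breaks, so the small ring opens at its carbon-carbon edge while both carbon-oxygen bonds stay. N6-C4 drops to a single bond. C7-C4 rises to a double bond, and the oxygen atom now sits on an alkene carbon. Two bonds form and two bonds break in this single step.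

The structures name the bonds; they give no energy. How high is the saddle point above the two separated molecules? And how does that number differ when the energy of the same set of optimised structures is taken at another level? A convention comes before any value: the level is B3LYP-D3(BJ)/def2-SVP in the gas phase and the energies are given in electronic energy, unless something else is named; a barrier is counted from the separated molecules.

With these geometries the step has a 57.0 kcal/mol barrier in electronic energy above the separated molecules at B3LYP-D3(BJ)/def2-SVP in the gas phase. The other levels enter as single points on the saddle point and the minima.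

The next level in the series gives a 60.4 kcal/mol barrier in electronic energy above the separated molecules at B3LYP/def2-SVP//B3LYP-D3(BJ)/def2-SVP in the gas phase. As a shift, set against B3LYP-D3(BJ)/def2-SVP, B3LYP/def2-SVP//B3LYP-D3(BJ)/def2-SVP raises the barrier, counted from the separated molecules, by 3.4 kcal/mol, both in electronic energy in the gas phase.

Then come the two levels with the other basis set. One of them yields a 64.2 kcal/mol barrier in electronic energy above the separated molecules at M06-2X/def2-TZVP//B3LYP-D3(BJ)/def2-SVP in the gas phase. In this case, set against B3LYP-D3(BJ)/def2-SVP, M06-2X/def2-TZVP//B3LYP-D3(BJ)/def2-SVP raises the barrier, counted from the separated molecules, by 7.2 kcal/mol, both in electronic energy in the gas phase.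

The remaining single point leads to a 63.9 kcal/mol barrier in electronic energy above the separated molecules at ωB97M-V/def2-TZVP//B3LYP-D3(BJ)/def2-SVP in the gas phase. For this level, set against B3LYP-D3(BJ)/def2-SVP, ωB97M-V/def2-TZVP//B3LYP-D3(BJ)/def2-SVP raises the barrier, counted from the separated molecules, by 6.9 kcal/mol, both in electronic energy in the gas phase.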